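The hydrogen member: `C[c:8]1[n:9][n:5][cH:3][n:2][n:6]1.[CH2:7]=[CH2:1]>>C[C@@:8]12[N:9]=[N:5][C@@H:3]([N:2]=[N:6]1)[CH2:1][CH2:7]2`

The propyl member: `C[c:8]1[n:9][n:5][cH:3][n:2][n:6]1.CCC[CH:7]=[CH2:1]>>CCC[C@@H:7]1[C@:8]2(C)[N:9]=[N:5][C@@H:3]([N:2]=[N:6]2)[CH2:1]1`

As drawn, from left to right, either reaction is a Diels-Alder reaction of an azine with an alkene or allene.

Same in both reactions: the azine, a six-membered ring of four nitrogens and two carbons. Its ring runs C8, N9, N5, C3, N2, N6, with a methyl group on C8 and a hydrogen on C3. The hydrogen member takes ethene as the alkene; the propyl member takes a five-carbon alkene with its double bond at the chain end. In each, the alkene carbons are C7 and C1.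

Two bonds form, C8-C7 and C3-C1, and no bond breaks outright. C7-C1 drops to a single bond. In the ring, C8-N9, C8-N6, N5-C3 and N2-C3 each drop to a single bond, while N9-N5 and N6-N2 each rise to a double bond.

The one change is the group on C7: a hydrogen in the hydrogen member, a propyl chain in the propyl member. It sits directly on a reacting atom, one that gains a bond through C8-C7. C1 is a methylene end in both.

Each product is a bicyclic cage with C8 and C3 as bridgeheads, linked by three two-atom bridges: N9-N5, N6-N2 and C7-C1. The methyl group stays on C8, and in the propyl member's product the propyl chain stands on C7, right next to C8.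

At 1.0 kcal/mol or less a gap counts as too close to call; the zero of both barriers is the separated molecules; all barriers here are electronic energies in the gas phase; both levels use one set of geometries, optimised at B3LYP-D3(BJ)/def2-SVP.

At M06-2X/def2-TZVP one finds a barrier of 11.2 kcal/mol for the hydrogen member and of 12.5 kcal/mol for the propyl member; the gap is 1.3 kcal/mol, and the lower barrier is the hydrogen member's.

The hydrogen member's barrier stands at 12.3 kcal/mol and the propyl member's at 13.1 kcal/mol at ωB97M-V/def2-TZVP; the gap, 0.8 kcal/mol, is too close to call.

The hydrogen member's barrier moves by +1.1 kcal/mol from M06-2X/def2-TZVP to ωB97M-V/def2-TZVP, the propyl member's by +0.6 kcal/mol: the gap (the propyl member's barrier less the hydrogen member's) goes from +1.3 kcal/mol to +0.8 kcal/mol and so moves by 0.5 kcal/mol.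

Across 319 counted pairs of 277 reactions in this class, 0.4 kcal/mol is the median size of a barrier's move and 0.2 kcal/mol that of a gap's; eight of ten gaps move by 0.5 kcal/mol or less; taken over the 208 pairs whose gap is called at M06-2X/def2-TZVP: the same order at ωB97M-V/def2-TZVP in 192, the other order in none, too close to call in 16; this pair is among those counted.

Turning to a further pair of the class, what the gap is at M06-2X/def2-TZVP serves as the estimate at ωB97M-V/def2-TZVP, and eight of ten stay within 0.5 kcal/mol of that; a barrier by itself moves by 0.4 kcal/mol in the median, at least twice as far as a gap (0.2 kcal/mol); the 0.5 kcal/mol comes from the spread of the gaps' moves and says nothing of the error of either level.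

Worked on this pair: a move of 0.5 kcal/mol, within the allowance of 0.5 kcal/mol; the order of the two is called at M06-2X/def2-TZVP and too close to call at ωB97M-V/def2-TZVP.

How often such an estimate holds was counted on some computed cases of the class; for further cases it may hold less often.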